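`Fc1cccc([C:6]#[N+:9][O-:8])c1.C[C:1]#[C:2]CO>>C[c:1]1[o:8][n:9][c:6](-c2cccc(F)c2)[c:2]1CO`

`Fc1cccc([C:6]#[N+:9][O-:8])c1.CO[C:2]#[C:1]C>>CO[c:2]1[c:6](-c2cccc(F)c2)[n:9][o:8][c:1]1C`

The two reactions drawn here belong to one class: read from left to right, each is a 1,3-dipolar cycloaddition of a nitrile oxide to an alkyne.

The hydroxymethyl member and the methoxy member share one partner, a nitrile oxide whose carbon C6 carries a phenyl ring with fluorine at the meta position. C6 is triple-bonded to N9, which carries the formal positive charge, and N9 is singly bonded to O8, which carries the formal negative charge. The other partner in each case is an internal alkyne, with a methyl group on C1 and the triple bond between C1 and C2. The drawn change is common to the two reactions: C6-C2 forms at one end of the nitrile oxide, O8-C1 forms at the other, and no bond breaks as drawn. The triple bonds C6-N9 and C2-C1 remain as bonds of the new ring.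

The one group that is changed stands on C2. In the hydroxymethyl member, C2 bears a methylene carbon with a hydroxyl group on it; in the methoxy member, C2 bears the oxygen of a methoxy group. In each, the changed group sits directly on a reacting atom, the one that takes on the new bond to C6. Each product is an isoxazole, a five-membered ring of C1, O8, N9, C6 and C2, with the methyl group on C1, the fluorinated phenyl ring on C6 and the changed group on C2.

Gaps of 1.0 kcal/mol or less are left uncalled; the zero of both barriers is the separated molecules; no structure is optimised anew for either level: the geometries are those of B3LYP-D3(BJ)/def2-SVP; every barrier below is an electronic energy in the gas phase.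

For the hydroxymethyl member the barrier at M06-2X/def2-TZVP is 18.6 kcal/mol, for the methoxy member it is 19.7 kcal/mol; between the two lies a gap of 1.1 kcal/mol, the hydroxymethyl member being the lower.

At ωB97M-V/def2-TZVP, the hydroxymethyl member has a barrier of 15.0 kcal/mol and the methoxy member one of 15.9 kcal/mol, a gap of 0.9 kcal/mol: too close to call.

From M06-2X/def2-TZVP to ωB97M-V/def2-TZVP the hydroxymethyl member's barrier moves by -3.6 kcal/mol and the methoxy member's by -3.8 kcal/mol; with its sign, as the methoxy member's barrier less the hydroxymethyl member's, the gap reads +1.1 kcal/mol and then +0.9 kcal/mol: a move of 0.2 kcal/mol.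

With 182 pairs of 139 reactions of this class counted, 3.1 kcal/mol is the median size of a barrier's move and 0.2 kcal/mol that of a gap's; eight of ten gaps move by 0.5 kcal/mol or less; where the gap is called at M06-2X/def2-TZVP, in 95 pairs, the order holds at ωB97M-V/def2-TZVP in 88, turns in none and is too close to call in 7; this pair is one of those counted.

With a further pair of the class in view, the gap at M06-2X/def2-TZVP carries over to ωB97M-V/def2-TZVP as it is, within 0.5 kcal/mol in eight cases of ten; a single barrier is another matter: its median move, 3.1 kcal/mol, is at least twice the gap's, 0.2 kcal/mol; what is counted is what the change of level does to a pair's gap, not the error of either level.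

This pair's own move of the gap, 0.2 kcal/mol, lies within the 0.5 kcal/mol that covers eight cases of ten; and the order that is called at M06-2X/def2-TZVP cannot be called at ωB97M-V/def2-TZVP.

How often such an estimate holds was counted on some computed cases of the class; for further cases it may hold less often.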